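Start with the drawn structures of `N#Cc1ccc([N:2]=[N+:5]=[N-:9])cc1.O=[N+]([O-])[CH:1]=[CH2:8]>>N#Cc1ccc([N:2]2[N:5]=[N:9][C@H:1]([N+](=O)[O-])[CH2:8]2)cc1`. The nitro group sits on C1, and C8 is a bare methylene end. The azide carries its benzene ring on N2, with the cyano group para to that nitrogen. N9 is the free terminal nitrogen and N5 stands between the two. N2-C8 forms and N9-C1 forms in the same step. The product holds a five-membered ring.

As drawn, from left to right, this step is a 1,3-dipolar cycloaddition of an azide to an alkene.

How high should the climb be? The forecaster reasoned that the nitro group would make the alkene a strong acceptor. It expected the azide's filled orbital to meet the empty alkene orbital, and it argued that this match would pull the barrier down. The forecaster thought that the cyano group would weaken the azide as a donor a little, but that the nitro group would compensate strongly.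

Where should the step end? The forecaster reasoned that two pi bonds would become two sigma bonds, and it expected the step to release energy on that account.

How high is the saddle point, then? For what comes next, the level is ωB97M-V/def2-TZVP//B3LYP-D3(BJ)/def2-SVP in the gas phase, the energies are given in electronic energy and a barrier is counted from the separated molecules, unless something else is named. The calculation arrives at a barrier of 16.6 kcal/mol at ωB97M-V/def2-TZVP//B3LYP-D3(BJ)/def2-SVP in the gas phase, in electronic energy, above the separated molecules. On this height, the blind forecast of 14.0 kcal/mol for the barrier in electronic energy above the separated molecules at ωB97M-V/def2-TZVP//B3LYP-D3(BJ)/def2-SVP in the gas phase turned out 2.6 kcal/mol too low.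

Where does that count begin? A second count of the same saddle point yields a barrier of 21.2 kcal/mol at ωB97M-V/def2-TZVP//B3LYP-D3(BJ)/def2-SVP in the gas phase, in electronic energy, above the complex of the two partners.

Does the height depend on the method? Here the structures stay fixed and only the energy evaluation changes. Keeping the structures of the saddle point and of the minima on both sides as B3LYP-D3(BJ)/def2-SVP gave them, the barrier in electronic energy above the separated molecules in the gas phase is 11.4 kcal/mol at B3LYP-D3(BJ)/def2-SVP, 10.1 kcal/mol at B3LYP-D3(BJ)/6-31G(d), 18.7 kcal/mol at M06-2X/def2-TZVP, 15.1 kcal/mol at ωB97X-D/def2-SVP and 16.6 kcal/mol at ωB97M-V/def2-TZVP. Three of these can also be read against the level of the geometries. With the same functional, going from B3LYP-D3(BJ)/def2-SVP to B3LYP-D3(BJ)/6-31G(d)//B3LYP-D3(BJ)/def2-SVP, in electronic energy in the gas phase, lowers the barrier, counted from the separated molecules, by 1.3 kcal/mol. Next, going from B3LYP-D3(BJ)/def2-SVP to ωB97X-D/def2-SVP//B3LYP-D3(BJ)/def2-SVP, in electronic energy in the gas phase, raises the barrier, counted from the separated molecules, by 3.7 kcal/mol. Finally, going from B3LYP-D3(BJ)/def2-SVP to M06-2X/def2-TZVP//B3LYP-D3(BJ)/def2-SVP, in electronic energy in the gas phase, raises the barrier, counted from the separated molecules, by 7.3 kcal/mol.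

That leaves the question of where the step leads. The step has a reaction energy of -28.9 kcal/mol at ωB97M-V/def2-TZVP//B3LYP-D3(BJ)/def2-SVP in the gas phase, in electronic energy, between the separate, relaxed molecules of the two sides. As to the balance of the two sides, the blind forecast of -31.0 kcal/mol for the reaction energy in electronic energy between the separate, relaxed molecules of the two sides at ωB97M-V/def2-TZVP//B3LYP-D3(BJ)/def2-SVP in the gas phase turned out 2.1 kcal/mol too low. The path has a reaction energy of -24.4 kcal/mol at ωB97M-V/def2-TZVP//B3LYP-D3(BJ)/def2-SVP in the gas phase, in electronic energy, between the minima at the two ends of the path. The path also has a reaction energy of -20.3 kcal/mol at B3LYP-D3(BJ)/def2-SVP in the gas phase, in electronic energy, between the minima at the two ends of the path.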